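`CCOC(=O)[C@@H:8]([CH2:1][CH:3]=[CH2:6])[CH:4]=[CH2:7]`

Look at the ring of atoms in which the bonds change: C8, C1, C3, C6, C7 and C4, six carbons in all. You can trace them in the reactant `CCOC(=O)[C@@H:8]([CH2:1][CH:3]=[CH2:6])[CH:4]=[CH2:7]`. C8 carries the ester group and holds two arms. One arm is the methylene C1, which continues to C3 and the terminal C6. The other arm is C4, which continues to the terminal C7. The two terminal carbons, C6 and C7, are unconnected in the reactant.

Now read the product, `CCOC(=O)/[CH:8]=[CH:4]\[CH2:7][CH2:6][CH:3]=[CH2:1]`. What has happened? C6-C7 forms and C1-C8 breaks. C3-C1 rises to a double bond and C8-C4 rises to a double bond. C6-C3 drops to a single bond and C4-C7 drops to a single bond. The ester group now stands on a carbon of a double bond. At the transition state the six reacting atoms close a ring in a boat shape, with the ester carbonyl group s-cis to the forming C8-C4 double bond.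

How high is the saddle point? And does the answer depend on the kind of energy you quote? You need a convention here: unless something else is named, an energy here is an electronic energy at ωB97M-V/def2-TZVP on geometries from B3LYP-D3(BJ)/def2-SVP in the gas phase, and a barrier is counted from the reactant at its lowest located minimum. For the climb out of the reactant the calculation finds a barrier of 44.2 kcal/mol in electronic energy above the reactant at its lowest located minimum at ωB97M-V/def2-TZVP//B3LYP-D3(BJ)/def2-SVP in the gas phase.

That is the bare number. What comes next? Zero-point energy is the vibrational energy that a molecule keeps even in its lowest vibrational state. With that term included you have a barrier of 43.2 kcal/mol in electronic energy with zero-point energy above the reactant at its lowest located minimum at ωB97M-V/def2-TZVP//B3LYP-D3(BJ)/def2-SVP in the gas phase.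

Then the thermal terms. As for the enthalpy, going from electronic energy to enthalpy at B3LYP-D3(BJ)/def2-SVP in the gas phase lowers the barrier, counted from the reactant at its lowest located minimum, by 1.6 kcal/mol. Quoted outright, this is a barrier of 42.6 kcal/mol in enthalpy above the reactant at its lowest located minimum at ωB97M-V/def2-TZVP//B3LYP-D3(BJ)/def2-SVP in the gas phase.

And the free energy? The same saddle point shows a barrier of 44.5 kcal/mol in free energy (harmonic, 1 atm) above the reactant at its lowest located minimum at ωB97M-V/def2-TZVP//B3LYP-D3(BJ)/def2-SVP in the gas phase. Set against the bare number, going from electronic energy to free energy (harmonic, 1 atm) at B3LYP-D3(BJ)/def2-SVP in the gas phase moves the barrier, counted from the reactant at its lowest located minimum, by 0.4 kcal/mol, which counts as about the same.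

What if the low modes are handled after Grimme? The computed value is then a barrier of 44.1 kcal/mol in free energy (low modes after Grimme, 1 atm) above the reactant at its lowest located minimum at ωB97M-V/def2-TZVP//B3LYP-D3(BJ)/def2-SVP in the gas phase.

One item remains, the standard state. What does the change of standard state leave you with? In the harmonic treatment you read a barrier of 44.5 kcal/mol in free energy (harmonic, 1 M) above the reactant at its lowest located minimum at ωB97M-V/def2-TZVP//B3LYP-D3(BJ)/def2-SVP in the gas phase. With the low modes after Grimme, the optimised saddle point stands at a barrier of 44.1 kcal/mol in free energy (low modes after Grimme, 1 M) above the reactant at its lowest located minimum at ωB97M-V/def2-TZVP//B3LYP-D3(BJ)/def2-SVP in the gas phase.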